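How high is the barrier for this step, and what does that one number depend on?

Start with the drawing: `FC(F)(F)/C=C/[CH:9]=[CH:5]\[CH:6]=[C:3](\F)[CH3:8]>>FC(F)(F)/C=C/[CH2:9]/[CH:5]=[CH:6]\[C:3](F)=[CH2:8]`. On the left, C8 is a methyl carbon on C3, and C3 also carries a fluorine. C9 is attached to the alkene that ends in the trifluoromethyl group. Between C3 and C9 lie C6 and C5. Reading across the arrow, H8-C9 forms and H8-C8 breaks. C8-C3 rises to a double bond and C6-C5 rises to a double bond, while C3-C6 drops to a single bond and C5-C9 drops to a single bond.

The step drawn here, read from left to right, is a [1,5]-sigmatropic hydrogen shift.

Now think about the energy as the forecaster did, from the structures alone. The forecaster reasoned that the saturated C9 would cut the product's diene off from the alkene bearing the trifluoromethyl group. It expected this lost conjugative link to push the product uphill. It also expected the fluorine to end on a less substituted alkene, and that should push the same way. For the climb, the forecaster argued that a hydrogen in transit would need a stiff cyclic transition state. It expected the reactant's extended conjugation to be only partly kept there. It thought the fluorine and the trifluoromethyl group would give no compensation. The barrier should then lie somewhat above the parent value.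

One saddle point can carry several correct barrier numbers, so let us fix one reference and then vary it. Here is the convention: the level is ωB97M-V/def2-TZVP//B3LYP-D3(BJ)/def2-SVP in the gas phase and the energies are given in electronic energy, unless something else is named; a barrier is counted from the reactant at its lowest located minimum. The calculation gives a barrier in electronic energy above the reactant at its lowest located minimum at ωB97M-V/def2-TZVP//B3LYP-D3(BJ)/def2-SVP in the gas phase that comes to 44.3 kcal/mol.

The blind forecast of 37.0 kcal/mol for the barrier in electronic energy above the reactant at its lowest located minimum at ωB97M-V/def2-TZVP//B3LYP-D3(BJ)/def2-SVP in the gas phase came out 7.3 kcal/mol too low.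

Now keep the geometries and change only the level of theory. The barrier in electronic energy above the reactant at its lowest located minimum in the gas phase, always with the saddle point and the minima on both sides as optimised at B3LYP-D3(BJ)/def2-SVP, comes to 42.6 kcal/mol at B3LYP-D3(BJ)/def2-SVP, 44.2 kcal/mol at B3LYP-D3(BJ)/def2-TZVP, 41.8 kcal/mol at PBE0-D3(BJ)/def2-TZVP and 44.3 kcal/mol at ωB97M-V/def2-TZVP. Two of these can be read as shifts: going from B3LYP-D3(BJ)/def2-SVP to B3LYP-D3(BJ)/def2-TZVP//B3LYP-D3(BJ)/def2-SVP, in electronic energy in the gas phase, raises the barrier, counted from the reactant at its lowest located minimum, by 1.6 kcal/mol, and going from B3LYP-D3(BJ)/def2-SVP to PBE0-D3(BJ)/def2-TZVP//B3LYP-D3(BJ)/def2-SVP, in electronic energy in the gas phase, moves the barrier, counted from the reactant at its lowest located minimum, by 0.8 kcal/mol, which counts as about the same.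

Solvent comes last. Going from the gas phase to a conductor-like polarizable continuum model of acetonitrile at B3LYP-D3(BJ)/def2-SVP, in electronic energy, raises the barrier, counted from the reactant at its lowest located minimum, by 1.2 kcal/mol, and going from the gas phase to the SMD (solvation model based on density) continuum model of acetonitrile at B3LYP-D3(BJ)/def2-SVP, in electronic energy, raises the barrier, counted from the reactant at its lowest located minimum, by 1.5 kcal/mol. The second solvent comes next: going from the gas phase to a conductor-like polarizable continuum model of toluene at B3LYP-D3(BJ)/def2-SVP, in electronic energy, moves the barrier, counted from the reactant at its lowest located minimum, by 0.7 kcal/mol, which counts as about the same, and going from the gas phase to the SMD (solvation model based on density) continuum model of toluene at B3LYP-D3(BJ)/def2-SVP, in electronic energy, moves the barrier, counted from the reactant at its lowest located minimum, by 0.9 kcal/mol, which counts as about the same.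

That leaves the question of where the step leads. The path ends with a 2.6 kcal/mol reaction energy in electronic energy between the minima at the two ends of the path at ωB97M-V/def2-TZVP//B3LYP-D3(BJ)/def2-SVP in the gas phase. The geometry's path shows a 6.0 kcal/mol reaction energy in electronic energy between the minima at the two ends of the path at B3LYP-D3(BJ)/def2-SVP in the gas phase. The calculation also holds an 8.1 kcal/mol reaction energy in electronic energy between the separate, relaxed molecules of the two sides at ωB97M-V/def2-TZVP//B3LYP-D3(BJ)/def2-SVP in the gas phase.

The blind forecast of 7.0 kcal/mol for the reaction energy in electronic energy between the separate, relaxed molecules of the two sides at ωB97M-V/def2-TZVP//B3LYP-D3(BJ)/def2-SVP in the gas phase came out 1.1 kcal/mol too low, which counts as a hit.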